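`CC(C)[C@@H:4](C)[CH2:5][O:8][CH:9]=[O:2]`

Start with the bonds that have to be made and broken, H4-O2 on one side, H4-C4 and C5-O8 on the other, and find them in the reaction as drawn: `CC(C)[C@@H:4](C)[CH2:5][O:8][CH:9]=[O:2]>>CC(C)[C:4](C)=[CH2:5].[O:8]=[CH:9][OH:2]`. As drawn, from left to right, this step is an ester pyrolysis (syn elimination of an acid from a carboxylic or carbonic ester).

What is the starting molecule? It is a formate ester, `CC(C)[C@@H:4](C)[CH2:5][O:8][CH:9]=[O:2]`, and you can walk along it from the ester end. C9 carries a hydrogen of its own, a double bond to O2 and a single bond to O8. O8 leads to C5, a methylene carbon, and C5 is joined to C4. What sits on C4? Four different groups: H4, a methyl group, an isopropyl group and C5, so C4 is a stereocentre as drawn. The methyl and isopropyl groups stay out of every bond change, and so does the hydrogen on C9.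

Which hydrogen is at stake? H4 is the single hydrogen on C4, the carbon next to the one that bears the ester oxygen. Where does it end up? On O2, the carbonyl oxygen, which has no bond to C5. At the saddle point the reacting atoms form a ring of six atoms: H4, C4, C5, O8, C9 and O2.

What comes out? Two neutral molecules. In the alkene `[CH2:5]=[C:4](C)C(C)C`, C4-C5 rises to a double bond: C5 is now a terminal methylene, and C4 bears the methyl and isopropyl groups and is a stereocentre no longer. In formic acid `[O:8]=[CH:9][OH:2]`, O8-C9 rises to a double bond, C9-O2 drops to a single bond, and O2 bears the former H4.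

Gas phase, electronic energies, barriers from the reactant at its lowest located minimum; the geometries come from B3LYP-D3(BJ)/def2-SVP. The barrier of this step: 49.1 kcal/mol at B3LYP-D3(BJ)/def2-SVP; 47.9 kcal/mol at B3LYP-D3(BJ)/def2-TZVP; the move, -1.2 kcal/mol. Its class, 151 steps computed alike, has a median of -1.1 kcal/mol for that change, with eight of ten from -1.7 kcal/mol to 0.0 kcal/mol: this step lies inside that span. Add the class's median to a barrier at B3LYP-D3(BJ)/def2-SVP: in eight of ten or more of these steps the sum lay within 1.1 kcal/mol of the barrier at B3LYP-D3(BJ)/def2-TZVP; on a next step of the class allow for as much. This step's own sum, 48.0 kcal/mol, misses its barrier at B3LYP-D3(BJ)/def2-TZVP by 0.1 kcal/mol: within the allowance; taken as it is, the barrier at B3LYP-D3(BJ)/def2-SVP misses that at B3LYP-D3(BJ)/def2-TZVP by 1.2 kcal/mol; this step is itself among the 151 steps counted.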